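`FC(F)(F)c1ccc([N:7]=[N+:4]=[N-:6])cc1.C/[CH:5]=[CH:2]/[N+](=O)[O-]>>C[C@H:5]1[N:7](c2ccc(C(F)(F)F)cc2)[N:4]=[N:6][C@@H:2]1[N+](=O)[O-]`

`C[Si](C)(C)[N:7]=[N+:4]=[N-:6].C/[CH:5]=[CH:2]/[N+](=O)[O-]>>C[Si](C)(C)[N:7]1[N:4]=[N:6][C@@H:2]([N+](=O)[O-])[C@@H:5]1C`

One class holds both reactions shown: taken from left to right as drawn, either one is a 1,3-dipolar cycloaddition of an azide to an alkene.

The single change between the two reactions lies on N7 of the azide: the 4-(trifluoromethyl)phenyl member carries a 4-(trifluoromethyl)phenyl group there, and the trimethylsilyl member carries a trimethylsilyl group. The left-hand side of each reaction holds two molecules: the azide, with its chain of N7, N4 and N6, and the same alkene, in which C5 bears a methyl group and C2 bears a nitro group. The right-hand side holds one molecule, built around a five-membered ring of N7, N4, N6, C2 and C5. For both reactions, the right-hand side has two bonds that the left-hand side lacks: N7-C5 and N6-C2. C5-C2 drops to a single bond, and so does N7-N4. No connection between labelled atoms is gone. In the 4-(trifluoromethyl)phenyl member, a carbon of the benzene ring is bonded to N7 on both sides, at the end of the azide chain on the left and at a ring nitrogen on the right. The trifluoromethyl group stands at the ring position opposite N7, further off from the atoms whose bonds change. In the trimethylsilyl member, the silicon atom is bonded directly to N7 in those same two places, so the whole group sits on an atom that gains a bond.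

Right-hand side less left-hand side, taken between the separate, relaxed molecules of the two sides: that is either member's reaction energy; lower means more negative or less positive, and a lower member is named only where the two differ by more than 1.0 kcal/mol; the reaction energies compared are electronic ones, for the gas phase; the structures of reactants and products were optimised once, at B3LYP-D3(BJ)/def2-SVP, and both levels use them. At B3LYP-D3(BJ)/def2-SVP the 4-(trifluoromethyl)phenyl member shows a reaction energy of -24.6 kcal/mol, the trimethylsilyl member one of -19.9 kcal/mol; the difference comes to 4.7 kcal/mol, and the lower value belongs to the 4-(trifluoromethyl)phenyl member. For the reaction energy at B3LYP-D3(BJ)/def2-TZVP the calculation returns -18.0 kcal/mol for the 4-(trifluoromethyl)phenyl member and -13.1 kcal/mol for the trimethylsilyl member; the two differ by 4.9 kcal/mol, with the 4-(trifluoromethyl)phenyl member the lower. The difference, the trimethylsilyl member's reaction energy less the 4-(trifluoromethyl)phenyl member's, is what a formal exchange would cost or give: the trimethylsilyl member's reaction forwards together with the 4-(trifluoromethyl)phenyl member's backwards. The step from B3LYP-D3(BJ)/def2-SVP to B3LYP-D3(BJ)/def2-TZVP changes the reaction energy of the 4-(trifluoromethyl)phenyl member by +6.6 kcal/mol and that of the trimethylsilyl member by +6.8 kcal/mol; the difference was +4.7 kcal/mol and becomes +4.9 kcal/mol: a change of 0.2 kcal/mol. For this class the count runs over 490 pairs, which draw on 505 reactions: signs aside, the median is 6.8 kcal/mol for a reaction energy's shift and 0.4 kcal/mol for a difference's change, and 0.9 kcal/mol bounds the change in eight pairs out of ten; ranking is possible at B3LYP-D3(BJ)/def2-SVP for 350 pairs: at B3LYP-D3(BJ)/def2-TZVP the ranking comes out the same in 299, opposite in 1, too close to call in 50; this pair is part of that count. In the case of one more pair from this class, no correction is applied: the difference at B3LYP-D3(BJ)/def2-SVP is taken over at B3LYP-D3(BJ)/def2-TZVP, and eight times out of ten that misses by 0.9 kcal/mol or less; in 299 of the 350 ranked pairs the lower member stays the same; the 0.4 kcal/mol of a difference compares with 6.8 kcal/mol for a reaction energy on its own: at least double; the counts compare one setting with the other and give no verdict on either level. Held against that rule, this pair's difference changes by 0.2 kcal/mol, within the rule's 0.9 kcal/mol; and the 4-(trifluoromethyl)phenyl member keeps the lower reaction energy from B3LYP-D3(BJ)/def2-SVP to B3LYP-D3(BJ)/def2-TZVP.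

How often such an estimate holds was counted on some computed cases of the class; for further cases it may hold less often.

With the geometries unchanged, a better level, ωB97M-V/def2-TZVP, gives reaction energies of -27.6 kcal/mol for the 4-(trifluoromethyl)phenyl member and -23.1 kcal/mol for the trimethylsilyl member.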